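Notes to self on the triaminopyrazole closure. Start from the drawings. The reactant is `Nc1n[nH]c(N)c1N`, a five-membered ring of three carbons and two nitrogens, with an amino group on each of the three carbons. With labels it reads `N[c:3]1[n:7][nH][c:2](N)[c:9]1N`. C3 is bonded to N7 and to C9, C9 is bonded to C2, and C2 is bonded to the ring nitrogen that bears a hydrogen, which in turn is bonded to N7. So C2 and N7 are not neighbours in the reactant; that unlabelled nitrogen lies between them.

The product is `N[C:3]1=[C:9](N)[C@:2]2(N)N[N:7]12`. Here C2-N7 forms, and this is the one new bond. C2, N7 and the nitrogen between them now make a small ring of three atoms, fused to a four-membered ring made of C3, C9, C2 and N7. C2 becomes a stereocentre with four single bonds. In the product drawing the double bond lies between C3 and C9, and C3 is joined to N7 by a single bond. Nothing is cleaved, and the amino groups stay where they were. The whole thing is one molecule rearranging into a bicycle.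

At the saddle point, the reacting atoms C2 and N7 form a ring of three atoms together with the spectator nitrogen between them. Where on the path does that saddle point lie? On this the path analysis says that the transition state is central.

How high is the climb? Convention for what comes next: the level is ωB97M-V/def2-TZVP//B3LYP-D3(BJ)/def2-SVP in the gas phase and the energies are given in electronic energy, unless something else is named; a barrier is counted from the minimum at the reactant end of the path. For the closure the calculation finds a 79.7 kcal/mol barrier in electronic energy above the minimum at the reactant end of the path at ωB97M-V/def2-TZVP//B3LYP-D3(BJ)/def2-SVP in the gas phase. What does the bicycle cost against the pyrazole? Between the two ends there is a reaction energy of 70.1 kcal/mol in electronic energy between the minima at the two ends of the path at ωB97M-V/def2-TZVP//B3LYP-D3(BJ)/def2-SVP in the gas phase.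

Now the question I want for later use: how near does one get to that barrier with nothing computed for this molecule, only with related reactions in hand? What makes them related?

The class is defined by the bonds that form and change their bond order (C2-N7 forms, and C2-C9 and C3-C9 and C3-N7 change their bond order), by one reactant molecule and by the RGD1 data set, computed anew at B3LYP-D3(BJ)/def2-SVP; nothing else is shared by rule. The numbers of the class are counted over the 43 reactions of this class from the RGD1 data set that we have computed anew, each with a path of our own that joins its two ends.

Over that set one finds a median barrier of the class of 95.5 kcal/mol in electronic energy above the minimum at the reactant end of the path, and at the upper end a 90th-percentile barrier of the class of 104.3 kcal/mol. The companion number for the energy change is a median reaction energy of the class of 72.7 kcal/mol in electronic energy.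

Used as a forecast for my molecule, the class card's estimate of 95.5 kcal/mol for the barrier in electronic energy above the minimum at the reactant end of the path at ωB97M-V/def2-TZVP//B3LYP-D3(BJ)/def2-SVP in the gas phase, made without this reaction, came out 15.8 kcal/mol too high. How good is this way of forecasting within its own set? Its test gives a mean absolute error of 6.6 kcal/mol for the card's own estimate of the barrier in electronic energy (the median of the other members), each member left out in turn. Counted another way, for 23% of the members the left-out estimate lies within two kcal/mol of the calculated barrier.

Finally the geometry of the closing bond. How long is the new contact where the energy peaks? The set has a median C2-N7 length of 1.88 Å at the transition states of the class, along with a 10th-percentile C2-N7 length of 1.82 Å. The optimised saddle point of my reaction has C2-N7 measuring 1.82 Å at the transition state. Set against that, the class card's estimate of 1.88 Å for C2-N7 at the transition state, made without this reaction, came out 0.06 Å too long.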